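Let us read the bonds that change straight off the drawing: `O=[C:7]=[CH:5]Cl.C1C[CH:3]=[CH:4]O1>>O=[C:7]1[C@H:5](Cl)[C@@H:4]2OCC[C@H:3]12`. A chloro-substituted ketene meets a five-membered cyclic enol ether, and a four-membered ketone ring closes between them. C5-C4 forms and C7-C3 forms, while C5-C7 drops to a single bond and C3-C4 drops to a single bond. To name the two molecules, partner A is `O=[C:7]=[CH:5]Cl`, which bears C5 and C7, and partner B is `[CH:3]1=[CH:4]OCC1`, which bears C3 and C4. In the calculation at the reactant end of the path the two partners lie side by side in one complex.

The Wiberg bond orders (IAO basis, at B3LYP-D3(BJ)/def2-SVP) of the bonds that change, each at the reactant end of the path, at the transition state and at the product end: C5-C4 0.00, 0.08, 0.93; C7-C3 0.02, 0.46, 0.93; C5-C7 1.68, 1.53, 0.94; C3-C4 1.78, 1.34, 0.95.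

C7 is the central carbon of the ketene, double-bonded to oxygen, and C3 is the ring alkene carbon next to a methylene group; C5 carries the chlorine and C4 sits next to the ring oxygen. For these two new bonds we have it that of the bonds that form or break, C7-C3, which forms, has come furthest at the transition state, 48% of its change in bond order, and C5-C4, which forms, least, 8%.

In e, and once more in the order reactant end of the path, transition state, product end, the labelled atoms bear these IAO charges, at B3LYP-D3(BJ)/def2-SVP: C5 -0.36, -0.35, -0.19; C7 0.42, 0.31, 0.38; C3 -0.24, -0.20, -0.19; C4 0.06, 0.17, 0.08.

We stay with the carbonyl carbon C7, which stands between the oxygen and C5: among the labelled atoms C7 has become more negative by 0.11 e on the way to the transition state, more than any other. C4 is the alkene carbon bonded directly to the ring oxygen, and on the way to the transition state C4 has become more positive by 0.11 e: the largest such shift among the labelled atoms. For the whole enol ether ring, oxygen and methylene groups included, we have it that partner B as a whole bears a net charge of +0.37 e at the transition state: it has given up that much negative charge to the other partner.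

Added up over the changing bonds that end at one atom, the Wiberg orders at the reactant end of the path, at the transition state and at the product end come to: C7 (C7-C3 and C5-C7): 1.70, 1.99, 1.87, highest at the transition state; C4 (C5-C4 and C3-C4): 1.78, 1.42, 1.88, lowest at the transition state.

For the closure of the four-membered ring at C7 and C5 the calculation gives a barrier of 5.2 kcal/mol in electronic energy above the separated molecules at ωB97M-V/def2-TZVP//B3LYP-D3(BJ)/def2-SVP in the gas phase.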